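`COC(OC)[C@H:6]1[CH2:2][CH:5]=[N:1]1`

What happens to this four-membered ring with a nitrogen in it when it opens, and how high is the climb?

Start with what the drawing shows. The ring holds four atoms: N1, C5, C2 and C6. C6 carries one hydrogen and a dimethoxymethyl group, which is a carbon bearing two methoxy groups and one hydrogen, and this group stands outside the ring. C6 is also the one stereocentre in the molecule. C2 is a methylene group, bonded to C5 and C6. C5 carries one hydrogen and is joined to N1 by a double bond. N1 has its second ring bond to C6 and carries no hydrogen. So every atom of the ring takes part in a bond that changes, and the dimethoxymethyl group stands next to C6.

The reaction as drawn is `COC(OC)[C@H:6]1[CH2:2][CH:5]=[N:1]1>>COC(OC)/[CH:6]=[N:1]\[CH:5]=[CH2:2]`. The step drawn here, read from left to right, is a four-electron ring opening of a 1-azetine.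

Now set the two sides against each other. C2-C6 breaks, so the ring is gone on the right. C2-C5 rises to a double bond and N1-C6 rises to a double bond. C5-N1 drops to a single bond. The right side is an open chain running from the methylene end C2 through C5 and N1 to C6, and C6 keeps its dimethoxymethyl group.

How many stages does the path run through? The path runs in one stage.

Two conventions come in here, one for the energies and one for the bonds. Unless something else is named, an energy here is an electronic energy at B3LYP-D3(BJ)/def2-SVP in the gas phase, and a barrier is counted from the minimum at the reactant end of the path. The charges are IAO charges and the bond orders are of Wiberg's kind, in the IAO basis.

Look at the ring bond C2-C6. 4% into the stretch of the path in which the bonds change, the electronic energy at B3LYP-D3(BJ)/def2-SVP in the gas phase stands at 15.3 kcal/mol above the minimum at the reactant end of the path; C2-C6 is 1.77 Å long (bond order 0.92).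

Where does the transition state lie? The transition state comes at 47% of the stretch of the path in which the bonds change, and judged by how far the bond changes have come, the transition state is central.

How high does it stand? The calculation gives a barrier of 37.3 kcal/mol in electronic energy above the minimum at the reactant end of the path at B3LYP-D3(BJ)/def2-SVP in the gas phase. Beside it stands a barrier of 40.3 kcal/mol in electronic energy above the minimum at the reactant end of the path at ωB97M-V/def2-TZVP//B3LYP-D3(BJ)/def2-SVP in the gas phase.

At what point of the path is the breaking bond half changed? C2-C6 is half changed at 49% of the stretch of the path in which the bonds change.

Now go back to C2-C6, the bond that breaks. 96% into the stretch of the path in which the bonds change, the electronic energy at B3LYP-D3(BJ)/def2-SVP in the gas phase stands at 16.8 kcal/mol above the minimum at the reactant end of the path; C2-C6 is 2.52 Å long (bond order 0.12). The point at 96% of that stretch is not the path's end: its energy stands 20.9 kcal/mol above the minimum at the product end of the path. The step as a whole has a reaction energy in electronic energy between the minima at the two ends of the path at B3LYP-D3(BJ)/def2-SVP in the gas phase that comes to -4.1 kcal/mol.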